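Look at what sits on the reacting atoms in `C/[CH:6]=[CH:9]/[CH:3]=[CH2:8].CCC/[CH:2]=[N:1]/C>>CCC[C@@H:2]1[C@H:6](C)[CH:9]=[CH:3][CH2:8][N:1]1C`. On the diene, a methyl group stands on C6, while C8 is a bare methylene end. The imine carries a propyl group on C2 and a methyl group on N1. Which bonds must change? C6-C2 forms and C8-N1 forms, and the product is a ring of six atoms. C2-N1 drops to a single bond, as do C6-C9 and C3-C8, while C9-C3 rises to a double bond. You are following the endo path, with the propyl group as the reference group.

The step drawn here, read from left to right, is a hetero-Diels-Alder reaction of a diene with a heterodienophile.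

How high a climb should you picture? The forecaster reasoned that a neutral imine with no electron-withdrawing group would be a poor partner. It thought the single methyl donor on the diene would help little. The forecaster judged that the stronger carbon-nitrogen double bond would cost more to distort than a carbon-carbon one. The barrier should therefore stand above that of an all-carbon case. And what of the energy of the whole step? The forecaster reasoned that two pi bonds would give way to two sigma bonds. That exchange should release energy, though less than in an all-carbon case. The forecaster thought the strong carbon-nitrogen pi bond would trim the gain.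

Now to the calculation: here the level is ωB97M-V/def2-TZVP//B3LYP-D3(BJ)/def2-SVP in the gas phase, energies are told in electronic energy and a barrier is measured from the separated molecules, save where something else is named. The calculation finds a 27.7 kcal/mol barrier above the separated molecules, in electronic energy at ωB97M-V/def2-TZVP//B3LYP-D3(BJ)/def2-SVP in the gas phase. The blind forecast of 30.0 kcal/mol for the barrier in electronic energy above the separated molecules at ωB97M-V/def2-TZVP//B3LYP-D3(BJ)/def2-SVP in the gas phase proved 2.3 kcal/mol too high.

But which barrier do you mean? Keep the same saddle point and change the kind of energy. The zero-point correction brings you to a 29.8 kcal/mol barrier above the separated molecules, in electronic energy with zero-point energy at ωB97M-V/def2-TZVP//B3LYP-D3(BJ)/def2-SVP in the gas phase. Enthalpy gives a 28.8 kcal/mol barrier above the separated molecules, in enthalpy at ωB97M-V/def2-TZVP//B3LYP-D3(BJ)/def2-SVP in the gas phase. Free energy then gives a 43.2 kcal/mol barrier above the separated molecules, in free energy (harmonic, 1 atm) at ωB97M-V/def2-TZVP//B3LYP-D3(BJ)/def2-SVP in the gas phase. And the low modes? Their treatment after Grimme yields a 43.7 kcal/mol barrier above the separated molecules, in free energy (low modes after Grimme, 1 atm) at ωB97M-V/def2-TZVP//B3LYP-D3(BJ)/def2-SVP in the gas phase.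

What is a standard state? It is the reference at which each species is counted in a free energy: a fixed pressure for a gas, a fixed molar concentration for a dissolved species. Moving to the molar reference, you get a 41.3 kcal/mol barrier above the separated molecules, in free energy (harmonic, 1 M) at ωB97M-V/def2-TZVP//B3LYP-D3(BJ)/def2-SVP in the gas phase. With the Grimme low modes, the same reference gives a 41.8 kcal/mol barrier above the separated molecules, in free energy (low modes after Grimme, 1 M) at ωB97M-V/def2-TZVP//B3LYP-D3(BJ)/def2-SVP in the gas phase.

Now hold the geometries fixed and change the method. Side by side, the barrier in electronic energy above the separated molecules in the gas phase, always with the saddle point and the minima on both sides as optimised at B3LYP-D3(BJ)/def2-SVP, comes to 22.1 kcal/mol at B3LYP-D3(BJ)/def2-SVP, 21.8 kcal/mol at B3LYP-D3(BJ)/6-31G(d), 26.9 kcal/mol at M06-2X/def2-TZVP, 20.1 kcal/mol at PBE0-D3(BJ)/def2-SVP and 27.7 kcal/mol at ωB97M-V/def2-TZVP. Set each against the geometry's own level. To begin with, going from B3LYP-D3(BJ)/def2-SVP to B3LYP-D3(BJ)/6-31G(d)//B3LYP-D3(BJ)/def2-SVP, in electronic energy in the gas phase, moves the barrier, counted from the separated molecules, by 0.3 kcal/mol: the two values count as about the same. Next, going from B3LYP-D3(BJ)/def2-SVP to M06-2X/def2-TZVP//B3LYP-D3(BJ)/def2-SVP, in electronic energy in the gas phase, raises the barrier, counted from the separated molecules, by 4.8 kcal/mol. Finally, going from B3LYP-D3(BJ)/def2-SVP to PBE0-D3(BJ)/def2-SVP//B3LYP-D3(BJ)/def2-SVP, in electronic energy in the gas phase, lowers the barrier, counted from the separated molecules, by 2.0 kcal/mol.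

Where does the step lead? The path ends with a reaction energy of -27.8 kcal/mol between the minima at the two ends of the path, in electronic energy at ωB97M-V/def2-TZVP//B3LYP-D3(BJ)/def2-SVP in the gas phase. The same two minima show a reaction energy of -25.3 kcal/mol between the minima at the two ends of the path, in electronic energy at B3LYP-D3(BJ)/def2-SVP in the gas phase. The two sides show a reaction energy of -29.6 kcal/mol between the separate, relaxed molecules of the two sides, in electronic energy at ωB97M-V/def2-TZVP//B3LYP-D3(BJ)/def2-SVP in the gas phase. The blind forecast of -25.0 kcal/mol for the reaction energy in electronic energy between the separate, relaxed molecules of the two sides at ωB97M-V/def2-TZVP//B3LYP-D3(BJ)/def2-SVP in the gas phase proved 4.6 kcal/mol too high.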